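What changes in this cycloaddition when a hydrogen on the diazo carbon is replaced by a tert-butyl group?

Start with what is drawn, before any energy. The reaction of the hydrogen member is `[CH2:9]=[N+:5]=[N-:3].FC(F)[C:1]#[CH:8]>>FC(F)[C:1]1=[CH:8][N:3]=[N:5][CH2:9]1`. On the left, C9 is the carbon end of the diazo unit and carries two hydrogens, N5 is the central nitrogen and N3 the terminal one. In the alkyne, C1 carries the difluoromethyl group and C8 carries a hydrogen. Two bonds form, C9-C1 and N3-C8, and they close a five-membered ring. C9-N5 drops to a single bond, and C1-C8 goes from a triple bond to a double bond in the ring.

The other member starts from `CC(C)(C)[CH:9]=[N+:5]=[N-:3]` and meets the same alkyne. One hydrogen on C9 is replaced by the tert-butyl group, and nothing else differs. That group sits directly on an atom where a new bond forms, and C1, at the other end of that new bond, carries the difluoromethyl group.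

From the structures one would expect two opposing effects at C9. The forecaster reasoned that an alkyl group should feed electron density into the dipole and make it a better partner for the alkyne. The forecaster thought that the tert-butyl group would stand close to the difluoromethyl group across the forming C9-C1 bond, and that this penalty would outweigh the electronic gain. The forecaster concluded that the hydrogen member would have the lower barrier by a definite gap.

Here the level is ωB97M-V/def2-TZVP//B3LYP-D3(BJ)/def2-SVP in the gas phase, energies are told in electronic energy and a barrier is measured from the separated molecules, save where something else is named. Concerning the two barriers, the blind forecast that the hydrogen member would have the lower barrier does not hold: the barrier in electronic energy above the separated molecules at ωB97M-V/def2-TZVP//B3LYP-D3(BJ)/def2-SVP in the gas phase for the hydrogen member, 10.7 kcal/mol, is higher than that for the tert-butyl member, 9.1 kcal/mol. The blind forecast of 2.0 kcal/mol for the gap by which the hydrogen member would lie below the other, both barriers taken in electronic energy above the separated molecules at ωB97M-V/def2-TZVP//B3LYP-D3(BJ)/def2-SVP in the gas phase, came out 3.6 kcal/mol too large. As a difference between the two members, the barrier in electronic energy above the separated molecules at ωB97M-V/def2-TZVP//B3LYP-D3(BJ)/def2-SVP in the gas phase of the tert-butyl member lies 1.6 kcal/mol below that of the hydrogen member. The calculation that supplied the geometries has its own pair of barriers: the barrier in electronic energy above the separated molecules at B3LYP-D3(BJ)/def2-SVP in the gas phase for the tert-butyl member, 3.7 kcal/mol, is lower than that for the hydrogen member, 7.1 kcal/mol.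

Now look at each transition state, with the tert-butyl group in mind. The group stands on C9. The bond to ask about is therefore C9-C1. C9-C1 at the transition state of the tert-butyl member, 2.31 Å, is longer than that bond at the transition state of the hydrogen member, 2.21 Å. Turn now to N3-C8, the other new bond: N3-C8 at the transition state of the tert-butyl member, 2.29 Å, is shorter than that bond at the transition state of the hydrogen member, 2.39 Å.

Lengths are one measure, and bond orders are another. The bond orders are of Wiberg's kind, in the IAO basis, at B3LYP-D3(BJ)/def2-SVP. On that measure, the two members are about the same in the share of its change in bond order that C9-C1 has made and the share of its change in bond order that N3-C8 has made, all at the transition state. As for the position along the path, the transition state is early in both members. As for where the step ends, the reaction energy in electronic energy between the separate, relaxed molecules of the two sides at ωB97M-V/def2-TZVP//B3LYP-D3(BJ)/def2-SVP in the gas phase for the tert-butyl member, -62.2 kcal/mol, is lower than that for the hydrogen member, -60.5 kcal/mol.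

And the C9-C1 distance at the transition state, how does it go with the barrier in this pair?

In this pair the lower barrier in electronic energy above the separated molecules at ωB97M-V/def2-TZVP//B3LYP-D3(BJ)/def2-SVP in the gas phase goes with the longer C9-C1 distance at the transition state.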